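`C/[CH:6]=[CH:5]/[CH:3]=[CH:8]/Cl.O=C(C(F)(F)F)[CH:7]=[CH2:1]`

On seeing the two structures, the forecaster thought of a cycloaddition in which a four-carbon conjugated chain adds across a vinyl group. The chain of the one molecule runs C6, C5, C3, C8, with a methyl group on C6 and a chlorine atom on C8. The other molecule has the C1-C7 double bond, where C1 is a methylene end and C7 is joined to the carbonyl carbon of a trifluoroacetyl group. As drawn, C6-C1 forms and C8-C7 forms, so a cyclohexene ring closes, and the double bond that remains in it lies between C5 and C3.

The forecaster reasoned that the trifluoroacetyl group would pull electron density out of the vinyl group. It reasoned that the chain with its methyl and chlorine ends would be the partner that supplies electrons. The forecaster judged the methylene end to be the carbon most open to attack, so the bond made there was expected to be the shorter of the two at the saddle point. The carbon next to the ketone was thought to be less ready to accept a bond, so the second new bond was expected to remain long. For the barrier, the forecaster argued that the pull of the acyl group should keep the climb from the separated molecules moderate. The forecaster concluded that the saddle point would come early on the path, since both new bonds were expected to be long and the reaction was expected to release energy.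

The names used from here on have to be fixed: partner A is `C/[CH:6]=[CH:5]/[CH:3]=[CH:8]/Cl`, which bears C3, C5, C6 and C8, and partner B is `[CH2:1]=[CH:7]C(=O)C(F)(F)F`, which bears C1 and C7. In the calculation the reacting atoms form a ring of six atoms at the transition state, in an endo arrangement with the chain s-cis. The geometry of that ring is the first question. At the methylene end, the optimised structure has C6-C1 measuring 2.00 Å at the transition state. On this length, the forecast of 2.12 Å for C6-C1 came out 0.12 Å too long, which counts as a hit. At the chlorine-bearing end of the chain, the same structure shows C8-C7 measuring 2.70 Å. The forecast of 2.62 Å for C8-C7 came out 0.08 Å too short, which counts as a hit. For reference, the cyclohexene ends up with C6-C1 measuring 1.54 Å at the product end of the path and C8-C7 measuring 1.53 Å.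

Lengths alone do not tell how much bonding has been made, and a second measure is needed; bond orders are Wiberg bond orders in the IAO basis and charges are IAO charges, at B3LYP-D3(BJ)/def2-SVP. By that measure the saddle point has C6-C1 with a bond order of 0.51 at the transition state and C8-C7 with a bond order of 0.16. The bonds inside the two molecules have moved as well: the computed structure carries C6-C5 with a bond order of 1.37, C3-C8 with a bond order of 1.56 and C5-C3 with a bond order of 1.34. In the vinyl group it carries C1-C7 with a bond order of 1.39. Electron density has also passed between the molecules, for partner A has given up 0.20 e of charge at the transition state. The frontier orbitals give the direction of that flow its background, because the gap from the HOMO of partner A to the LUMO of partner B at B3LYP-D3(BJ)/def2-SVP, 3.5 eV, is smaller than the gap from the HOMO of partner B to the LUMO of partner A at B3LYP-D3(BJ)/def2-SVP, 6.9 eV.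

The energy comes next, and its conventions are these: the level is ωB97M-V/def2-TZVP//B3LYP-D3(BJ)/def2-SVP in the gas phase and the energies are given in electronic energy, unless something else is named; a barrier is counted from the separated molecules. Bringing each molecule into the shape it has at the saddle point has a price, and the electronic distortion energy of partner A at B3LYP-D3(BJ)/def2-SVP in the gas phase, 18.2 kcal/mol, is larger than that of partner B, 13.1 kcal/mol. Against this price stands an electronic interaction energy of -25.5 kcal/mol between the two distorted partners at the transition state at B3LYP-D3(BJ)/def2-SVP in the gas phase. At the level of the geometry optimisation this leaves a 5.7 kcal/mol barrier in electronic energy above the separated molecules at B3LYP-D3(BJ)/def2-SVP in the gas phase. The refined single-point energy yields a 13.3 kcal/mol barrier in electronic energy above the separated molecules at ωB97M-V/def2-TZVP//B3LYP-D3(BJ)/def2-SVP in the gas phase. As to this height, the blind forecast of 14.0 kcal/mol for the barrier in electronic energy above the separated molecules at ωB97M-V/def2-TZVP//B3LYP-D3(BJ)/def2-SVP in the gas phase came out 0.7 kcal/mol too high, which counts as a hit. The product side of the profile lies at a reaction energy of -45.1 kcal/mol in electronic energy between the separate, relaxed molecules of the two sides at ωB97M-V/def2-TZVP//B3LYP-D3(BJ)/def2-SVP in the gas phase.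

What remains is the place of the saddle point along the path. Expressed as progress, C6-C1 stands at 50% of its change in bond order at the transition state, while C8-C7 stands at 15% of its change in bond order. Over both new bonds, the two forming bonds have made 32% of their change in bond order on average. Regarding the position, the blind forecast that the transition state would be early holds: this is an early transition state.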